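Start with what is drawn. In `COC(=O)C[C:1]#[N+:8][S-:2]` the chain runs from the ester group through a methylene to C1, then on to N8 and S2. C1 carries that ester-bearing methylene, S2 at the far end carries no group at all, N8 has the formal plus charge and S2 the formal minus charge. In `N#CC[CH:3]=[CH2:7]` the double bond joins C3 and C7. C3 carries a methylene with the cyano group on it, and C7 is a bare terminal methylene.

Each partner has two reacting ends, and these can pair up in two ways. One pairing is `COC(=O)C[C:1]#[N+:8][S-:2].N#CC[CH:3]=[CH2:7]>>COC(=O)C[C:1]1=[N:8][S:2][C@@H:3](CC#N)[CH2:7]1`. There C1-C7 forms and S2-C3 forms. The substituted carbon ends up at sulfur. The other pairing is `COC(=O)C[C:1]#[N+:8][S-:2].N#CC[CH:3]=[CH2:7]>>COC(=O)C[C:1]1=[N:8][S:2][CH2:7][C@@H:3]1CC#N`. There C1-C3 forms and S2-C7 forms. The substituted carbon ends up at carbon. On either path C3-C7 drops to a single bond, and C1-N8 drops from a triple to a double bond. Both products, `COC(=O)CC1=NS[C@@H](CC#N)C1` and `COC(=O)CC1=NSC[C@@H]1CC#N`, are five-membered rings.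

The forecaster reasoned that joining C1 to C3 would bring two substituted centres together. It reasoned that joining C1 to C7 would avoid this. The forecaster thought that S2 would take the substituted carbon at small cost. The forecaster argued that orbitals would point the same way: C7 should have the larger coefficient in the filled orbital of the alkene, and C1 should have the larger one in the vacant orbital of its molecule. It thought the cyano group would do little at that distance. The forecaster expected that the path with the substituted carbon at sulfur would have the lower barrier. The forecaster judged that the gap would be the size usual for one alkyl-type substituent.

Unless something else is named, an energy here is an electronic energy at ωB97M-V/def2-TZVP on geometries from B3LYP-D3(BJ)/def2-SVP in the gas phase, and a barrier is counted from the separated molecules. On the regiochemistry, the blind forecast that the substituted carbon at sulfur path would have the lower barrier holds: the barrier in electronic energy above the separated molecules at ωB97M-V/def2-TZVP//B3LYP-D3(BJ)/def2-SVP in the gas phase on the substituted carbon at carbon path, 7.4 kcal/mol, is higher than that on the substituted carbon at sulfur path, 4.5 kcal/mol. The blind forecast of 2.5 kcal/mol for the gap by which the substituted carbon at sulfur path would lie below the other, both barriers taken in electronic energy above the separated molecules at ωB97M-V/def2-TZVP//B3LYP-D3(BJ)/def2-SVP in the gas phase, came out 0.4 kcal/mol too small, which counts as a hit.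

Side by side, the barrier in electronic energy above the separated molecules at ωB97M-V/def2-TZVP//B3LYP-D3(BJ)/def2-SVP in the gas phase of the substituted carbon at sulfur path lies 2.9 kcal/mol below that of the substituted carbon at carbon path, and the substituted carbon at sulfur path is favoured over the substituted carbon at carbon path, of the paths computed. The products come next: the reaction energy in electronic energy between the separate, relaxed molecules of the two sides at ωB97M-V/def2-TZVP//B3LYP-D3(BJ)/def2-SVP in the gas phase on the substituted carbon at carbon path, -55.2 kcal/mol, is higher than that on the substituted carbon at sulfur path, -56.6 kcal/mol. A second pair of numbers sits beside these: the barrier in electronic energy above the separated molecules at B3LYP-D3(BJ)/def2-SVP in the gas phase on the substituted carbon at carbon path, 1.2 kcal/mol, is higher than that on the substituted carbon at sulfur path, -1.6 kcal/mol.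

Now for the transition states themselves, where the bond orders are of Wiberg's kind, in the IAO basis and the charges are IAO charges, at B3LYP-D3(BJ)/def2-SVP. The transition state is early in both paths. C1-C7 has covered 30% of the way to its product bond order at the transition state of the substituted carbon at sulfur path, and S2-C3 has covered 25% of the way to its product bond order. Turning to the other pairing, C1-C3 has covered 28% of the way to its product bond order at the transition state of the substituted carbon at carbon path, and S2-C7 has covered 29% of the way to its product bond order. At the transition state of the substituted carbon at carbon path, S2-C7 and C1-C3 are about equally far along.

Then the charges, atom by atom. At the carbon end of the chain, the charge on C1 at the transition state of the substituted carbon at sulfur path, 0.13 e, is more positive than that at the transition state of the substituted carbon at carbon path, 0.10 e. The two alkene carbons show a charge of -0.32 e on C7 at the transition state of the substituted carbon at sulfur path and a charge of -0.12 e on C3. On the other path, the same two carbons show a charge of -0.28 e on C7 at the transition state of the substituted carbon at carbon path and a charge of -0.17 e on C3. At the sulfur end, the charge on S2 at the transition state of the substituted carbon at carbon path, 0.06 e, is more positive than that at the transition state of the substituted carbon at sulfur path, -0.01 e. Does the charge on S2 go along with the barrier here?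

In this pair the lower barrier in electronic energy above the separated molecules at ωB97M-V/def2-TZVP//B3LYP-D3(BJ)/def2-SVP in the gas phase goes with the more negative charge on S2 at the transition state.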